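How close do the two reacting carbons stand at the saddle point?

Here is the step as drawn: `CCCn1c(=O)c2nc([C@H]3CCC[CH:9]3)[nH]c2n(CCC)c1=O.COC(=O)[CH:3]=[CH2:7]>>CCCn1c(=O)c2nc([C@H]3CCC[C@H:9]3[CH2:7][CH:3]C(=O)OC)[nH]c2n(CCC)c1=O`

As drawn, the step is an attack of a carbon radical on an alkene with an acceptor group.

Which atoms take part? The substrate carries a five-membered carbocycle on its fused bicyclic heterocycle, and that heterocycle bears two propyl groups on nitrogen. The radical carbon C9 belongs to the carbocycle and has as a neighbour the ring carbon that holds the heterocycle. In the methyl acrylate, C7 is the methylene end of the alkene, and C3 carries the ester group.

Which bonds change? One bond forms, C9-C7, and nothing breaks. C7-C3 becomes a single bond. In the product C3 holds the unpaired electron, right next to the ester group, and C9 carries a hydrogen and the new chain.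

That leaves the open questions. How far apart are C9 and C7 at the saddle point, and how far has C7-C3 stretched there? How high is the climb, and where does the product lie in energy?

The calculation yields a C9-C7 separation of 2.34 Å in the transition state, next to a C7-C3 distance of 1.35 Å in the transition state. For comparison, the alkene bond shows C7-C3 at 1.32 Å at the path's reactant end, and in turn a C7-C3 distance of 1.48 Å at the product end.

Now the energy. Gas-phase free energy (1 atm, 298 K, low modes after Grimme) is meant, counted from the partners' complex. A neural network potential named OrbMol v2 provided both energies and geometries. For this addition the computation shows a barrier that comes to 9.6 kcal/mol. The barrier starts from a single conformer and arrangement of the partners, and a lower one is not ruled out.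

The step closes with a -18.7 kcal/mol reaction energy from the first minimum to the last. The potential was built to copy ωB97M-V with def2-TZVPD. Not drawn is a hydrogen bond at all three points, from a hydrogen on nitrogen of the substrate to a carbonyl oxygen of the methyl acrylate.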